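The bonds to be made in `CC(=O)[N-:5][N+:7](C)=[CH2:3].CO/[CH:9]=[CH:2]/C>>CO[C@@H:9]1[CH2:3][N:7](C)[N:5](C(C)=O)[C@H:2]1C` are C3-C9 and N5-C2, and C3-N7 and C9-C2 each drop to a single bond. The step drawn here, read from left to right, is a 1,3-dipolar cycloaddition of an azomethine imine to an alkene. On the left stands the azomethine imine `[CH2:3]=[N+:7](C)[N-:5]C(C)=O`, an open chain of three atoms: the methylene end C3, the middle atom N7 and the terminal atom N5. C3 is doubly bonded to N7, which bears a methyl group and the formal positive charge. N5, joined to N7 by a single bond, bears an acetyl group and the formal negative charge. Its partner, the alkene `C/[CH:2]=[CH:9]/OC`, carries a methoxy group on C9 and a methyl group on C2, drawn trans to each other, and each of these two carbons also bears one hydrogen. On the right stands `CO[C@@H:9]1[CH2:3][N:7](C)[N:5](C(C)=O)[C@H:2]1C`, a neutral molecule with a five-membered ring of C9, C3, N7, N5 and C2. In this ring the methylene carbon C3 is attached to the methoxy-bearing C9, and the acetyl-bearing N5 is attached to the methyl-bearing C2. C9 and C2 are stereocentres in the product, each drawn with a defined configuration. Only the level of the energy changes: the geometries are those of B3LYP-D3(BJ)/def2-SVP; the energies are electronic, in the gas phase; a reaction energy is the difference between the separate, relaxed molecules of the two sides. This step's reaction energy is -43.8 kcal/mol at B3LYP-D3(BJ)/def2-SVP and -46.2 kcal/mol at ωB97M-V/def2-TZVP; the shift is -2.4 kcal/mol. Among the 238 steps counted for this class, the median shift is -1.9 kcal/mol, with eight of ten between -2.9 kcal/mol and -0.7 kcal/mol; among those counted, this step lies inside that span. As to a further step of the class, its reaction energy at B3LYP-D3(BJ)/def2-SVP less 1.9 kcal/mol stands for the one at ωB97M-V/def2-TZVP, usually to within 1.2 kcal/mol, as far as that span reaches from the median; such a margin covers the move from one level to the other and says nothing of the error left at the second. This step by the rule: -43.8 kcal/mol less 1.9 kcal/mol comes to -45.7 kcal/mol, where ωB97M-V/def2-TZVP gives -46.2 kcal/mol, 0.5 kcal/mol away, inside the margin.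

How often such an estimate holds was counted on some computed cases of the class; for further cases it may hold less often.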